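You asked what happens in this step, so here it is: `C[C:5](c1nc2ncccc2o1)=[O:3].[FeH2:6]<-1<-2(<-[P](c3ccccc3)(c3ccccc3)CC[NH:8]1CC[P:7]2(c1ccccc1)c1ccccc1)<-[C-]#[O+]>>C[C@@H:5](c1nc2ncccc2o1)[O-:3].[FeH+:6]<-1<-2(<-[P](c3ccccc3)(CC[NH:8]1CC[P:7]2(c1ccccc1)c1ccccc1)c1ccccc1)<-[C-]#[O+]`. Begin at the methyl group of the first molecule. It sits on C5, and C5 also carries O3 and an oxazole ring fused to a pyridine ring, which makes this partner a ketone. Cross the dot to the second molecule. Start at the phenyl rings on P7, follow the ethylene bridge to N8, which carries H8, and note that P7 and N8 both lend electrons to Fe6. A second ethylene bridge leads from N8 to the other phosphorus, and that phosphorus ends at Fe6 as well. Fe6 also carries H6a and H6b. At the start Fe6 bears carbon monoxide and an amine pincer with two diphenylphosphino arms. What happens here is the shift of a hydride from a pincer complex of iron to a carbonyl group, as far as the ion pair. By the drawing, C5-H6a forms, and Fe6-H6a breaks. The energies and geometries were taken from OrbMol v2, which is a neural network potential. Keep your eye on H6a, then on H8 and O3.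

Now for what the drawing leaves open. Do the drawn molecules stand apart at the start? At the start the two molecules form one complex. Which spin state does the iron take? The complex was taken as a singlet throughout. Bond lengths at the start and the end are left out, as too few were checked.

How far has H6a travelled at the transition state? At the transition state C5-H6a comes to 1.60 Å, and Fe6-H6a stands at 1.69 Å in the transition state. What are O3 and H8 doing meanwhile? At the transition state O3···H8 stands at 1.77 Å, and N8-H8 is 1.03 Å at the saddle point. O3-C5 is 1.25 Å at the saddle. And what of the atoms around the iron? At the transition state Fe6-N8 is 2.07 Å, and at the saddle point Fe6-P7 reads 2.18 Å. At the saddle point Fe6-H6b comes to 1.52 Å.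

Where does O3 finish? The step ends at an ion pair, in which O3 is held by H8 on N8. Does H6a lose all touch with the iron? At the end H6a still bridges to Fe6, though the drawing shows no bond.

Now the energies. OrbMol v2 imitates ωB97M-V/def2-TZVPD, and a small network trained at this level on like steps corrected the electronic energies. Zero-point energy is left out of the electronic energies, and a hydrogen moves in this step. Energies are gas-phase electronic energy, counted from the starting minimum. The step has to cross an activation barrier of 6.2 kcal/mol. The start is one located arrangement of the partners, in one conformer, which need not be the lowest. Counted from the start, the final form is 1.5 kcal/mol higher. That leaves 4.7 kcal/mol for the reverse step.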